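The bonds change in a ring of six reacting atoms, and one way of closing it is drawn in `Br[c:4]1o[cH:2][cH:6][cH:1]1.c1coc(C[CH:7]=[O:8])c1>>Br[C@@:4]12O[C@@H:2]([CH:6]=[CH:1]1)[C@@H:7](Cc1ccco1)[O:8]2`. Four of the six belong to the furan `Br[c:4]1o[cH:2][cH:6][cH:1]1`: C4, which carries the bromine, then C1, C6 and C2 along the carbon edge of that ring. The other two are C7 and O8, the carbonyl group of the aldehyde `c1coc(C[CH:7]=[O:8])c1`. The furan ring of the aldehyde is no member of the six; a methylene group joins it to C7. C2 and C4 are the two carbons next to the oxygen of the reacting furan, and the carbonyl group can bridge them in two senses. The meta sense is the one drawn above: C2-C7 forms and C4-O8 forms. The ortho sense is drawn in `Br[c:4]1o[cH:2][cH:6][cH:1]1.c1coc(C[CH:7]=[O:8])c1>>Br[C@:4]12O[C@H:2]([CH:6]=[CH:1]1)[O:8][C@@H:7]2Cc1ccco1`: C4-C7 forms and C2-O8 forms. In both senses C7-O8 drops to a single bond, C6-C1 rises to a double bond, and C2-C6 and C1-C4 drop to single bonds. The furan oxygen stays bonded to C2 and C4 and ends as a bridge between them. Each sense comes in two shapes, endo and exo, which makes four paths. The endo meta path ends in `Br[C@:4]12[CH:1]=[CH:6][C@H:2](O1)[C@@H:7](Cc1ccco1)[O:8]2`, the exo meta path in `Br[C@:4]12[CH:1]=[CH:6][C@H:2](O1)[C@H:7](Cc1ccco1)[O:8]2`, the endo ortho path in `Br[C@:4]12[CH:1]=[CH:6][C@H:2]([O:8][C@@H:7]1Cc1ccco1)O2` and the exo ortho path in `Br[C@:4]12[CH:1]=[CH:6][C@H:2]([O:8][C@H:7]1Cc1ccco1)O2`. Within each sense the two products differ in the configuration at C7.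

How far has each new bond come at each transition state? How high is each barrier? Do the two senses differ at the transition state, and do the two shapes?

By bond order is meant the Wiberg bond order in the IAO basis, at B3LYP-D3(BJ)/def2-SVP. In the calculation, the transition state is central in all four paths. Each of these structures can now be read bond by bond. C2-C7 has made 68% of its change in bond order at the transition state of the endo meta path, and C4-O8 has made 36% of its change in bond order. The two forming bonds have made 52% of their change in bond order on average. For heights, energies are given in electronic energy at ωB97M-V/def2-TZVP//B3LYP-D3(BJ)/def2-SVP in the gas phase and a barrier is counted from the separated molecules, unless something else is named. This transition state has a 22.1 kcal/mol barrier in electronic energy above the separated molecules at ωB97M-V/def2-TZVP//B3LYP-D3(BJ)/def2-SVP in the gas phase on the endo meta path.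

Its exo counterpart involves the same two bonds: C2-C7 has made 66% of its change in bond order at the transition state of the exo meta path, and C4-O8 has made 36% of its change in bond order. The two forming bonds have made 51% of their change in bond order on average. This structure comes to a 22.8 kcal/mol barrier in electronic energy above the separated molecules at ωB97M-V/def2-TZVP//B3LYP-D3(BJ)/def2-SVP in the gas phase on the exo meta path.

The ortho sense puts O8 on C2 and C7 on C4. C4-C7 has made 60% of its change in bond order at the transition state of the endo ortho path, and C2-O8 has made 42% of its change in bond order. The two forming bonds have made 51% of their change in bond order on average. The computed structure has a 21.2 kcal/mol barrier in electronic energy above the separated molecules at ωB97M-V/def2-TZVP//B3LYP-D3(BJ)/def2-SVP in the gas phase on the endo ortho path.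

The fourth structure carries the same pair of bonds: C4-C7 has made 58% of its change in bond order at the transition state of the exo ortho path, and C2-O8 has made 42% of its change in bond order. The two forming bonds have made 50% of their change in bond order on average. Its height is a 24.4 kcal/mol barrier in electronic energy above the separated molecules at ωB97M-V/def2-TZVP//B3LYP-D3(BJ)/def2-SVP in the gas phase on the exo ortho path.

With four barriers in hand, the two endo paths come side by side. The barrier in electronic energy above the separated molecules at ωB97M-V/def2-TZVP//B3LYP-D3(BJ)/def2-SVP in the gas phase of the endo meta path and that of the endo ortho path lie 0.9 kcal/mol apart, which counts as about the same. The endo ortho path and the endo meta path lie too close to name a winner. Each exo path can then be set beside the endo ortho path. From the exo meta path to the endo ortho path the barrier in electronic energy above the separated molecules at ωB97M-V/def2-TZVP//B3LYP-D3(BJ)/def2-SVP in the gas phase goes down by 1.6 kcal/mol, from 22.8 kcal/mol to 21.2 kcal/mol. From the exo ortho path to the endo ortho path the barrier in electronic energy above the separated molecules at ωB97M-V/def2-TZVP//B3LYP-D3(BJ)/def2-SVP in the gas phase goes down by 3.2 kcal/mol, from 24.4 kcal/mol to 21.2 kcal/mol. Within the exo pair, the barrier in electronic energy above the separated molecules at ωB97M-V/def2-TZVP//B3LYP-D3(BJ)/def2-SVP in the gas phase on the exo ortho path, 24.4 kcal/mol, is higher than that on the exo meta path, 22.8 kcal/mol. The highest barrier in electronic energy above the separated molecules at ωB97M-V/def2-TZVP//B3LYP-D3(BJ)/def2-SVP in the gas phase in the series is 24.4 kcal/mol, on the exo ortho path, and the four paths span a range of 3.2 kcal/mol between the lowest and the highest value of the barrier in electronic energy above the separated molecules at ωB97M-V/def2-TZVP//B3LYP-D3(BJ)/def2-SVP in the gas phase in the series.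

How evenly do the two new bonds grow on each path? In rising order of the synchronicity at the transition state: the endo meta path, 0.69, and the exo meta path, 0.71, about the same; the endo ortho path, 0.82, and the exo ortho path, 0.84, about the same. Which bond trails on the two meta paths? At the transition state of the endo meta path, C4-O8 is less advanced than C2-C7, and at the transition state of the exo meta path, C4-O8 is less advanced than C2-C7. Now the products. In rising order of the reaction energy in electronic energy between the separate, relaxed molecules of the two sides at ωB97M-V/def2-TZVP//B3LYP-D3(BJ)/def2-SVP in the gas phase: the exo meta path, -3.1 kcal/mol, and the endo ortho path, -2.9 kcal/mol, and the endo meta path, -2.8 kcal/mol, and the exo ortho path, -2.2 kcal/mol, about the same. A second pair of values comes with the endo paths: a 20.0 kcal/mol barrier in electronic energy above the separated molecules at B3LYP-D3(BJ)/def2-SVP in the gas phase on the endo ortho path, and a 20.4 kcal/mol barrier in electronic energy above the separated molecules at B3LYP-D3(BJ)/def2-SVP in the gas phase on the endo meta path.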